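Start with the drawn structures. The diene `[CH2:5]=[CH:6]/[CH:4]=[CH:1]/OC` has a methoxy group on its end carbon C1, and the diene `[CH2:5]=[CH:6]/[CH:4]=[CH:1]/C` has a methyl group on the same carbon. These are the methoxy member and the methyl member. Both dienes meet the same partner, `CO/[CH:2]=[CH:8]/[N+](=O)[O-]`, which has a methoxy group on C2 and a nitro group on C8. The other end of the diene, C5, is an unsubstituted methylene end.

Which atoms react? C5-C2 forms and C1-C8 forms. C6-C4 rises to a double bond, C4-C1 drops to a single bond, C5-C6 drops to a single bond and C2-C8 drops to a single bond. The varied group thus stands directly on an atom that gains a bond. Both members run along the endo path, and the reacting atoms form a ring of six atoms.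

What should the change of group do to the barrier? The forecaster reasoned that the lone pair on the methoxy oxygen would push electron density into the diene, and that the methyl group could do the same only weakly. The forecaster assumed that the diene would be the side giving electrons to the nitro partner. The forecaster concluded that the methoxy member would have the lower barrier, and it guessed a definite size for the gap. Barriers are counted from the separated molecules; unless something else is named they are given in electronic energy, in the gas phase, at ωB97M-V/def2-TZVP//B3LYP-D3(BJ)/def2-SVP. The blind forecast that the methoxy member would have the lower barrier holds: the barrier in electronic energy above the separated molecules at ωB97M-V/def2-TZVP//B3LYP-D3(BJ)/def2-SVP in the gas phase for the methoxy member, 17.4 kcal/mol, is lower than that for the methyl member, 21.6 kcal/mol. As to the size, the blind forecast of 3.0 kcal/mol for the gap by which the methoxy member would lie below the other, both barriers taken in electronic energy above the separated molecules at ωB97M-V/def2-TZVP//B3LYP-D3(BJ)/def2-SVP in the gas phase, came out 1.2 kcal/mol too small, which counts as a hit.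

How far apart do the two barriers stand? Across the pair in the calculation, the barrier in electronic energy above the separated molecules at ωB97M-V/def2-TZVP//B3LYP-D3(BJ)/def2-SVP in the gas phase of the methoxy member lies 4.2 kcal/mol below that of the methyl member. Computed at the level of the geometries, the barrier in electronic energy above the separated molecules at B3LYP-D3(BJ)/def2-SVP in the gas phase for the methyl member, 14.5 kcal/mol, is higher than that for the methoxy member, 10.4 kcal/mol.

What does each transition state look like? The charges are IAO charges and the bond orders are of Wiberg's kind, in the IAO basis, at B3LYP-D3(BJ)/def2-SVP. The varied group stands on C1. The bond to ask about there is C1-C8. In the optimised structures, C1-C8 at the transition state of the methoxy member, 2.60 Å, is longer than that bond at the transition state of the methyl member, 2.54 Å.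

Then comes C5-C2, at the unsubstituted end of the diene. The two members are about the same in the C5-C2 distance, the charge on C2 and the charge on C8, all at the transition state. At the transition state of the methoxy member, C1-C8 is less advanced than C5-C2, and at the transition state of the methyl member, C1-C8 is less advanced than C5-C2. Along the path, the transition state is early in both members.

What charge sits on the two ends of the diene? At the carbon bearing the varied group, the charge on C1 at the transition state of the methyl member, -0.06 e, is more negative than that at the transition state of the methoxy member, 0.13 e. At the unsubstituted end, the charge on C5 at the transition state of the methyl member, -0.27 e, is more positive than that at the transition state of the methoxy member, -0.30 e.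

Where does the step end? The methoxy member closes to `CO[C@H]1C=CC[C@H](OC)[C@H]1[N+](=O)[O-]` and the methyl member to `CO[C@@H]1CC=C[C@@H](C)[C@H]1[N+](=O)[O-]`. For these products, the reaction energy in electronic energy between the separate, relaxed molecules of the two sides at ωB97M-V/def2-TZVP//B3LYP-D3(BJ)/def2-SVP in the gas phase for the methoxy member, -38.7 kcal/mol, is higher than that for the methyl member, -43.2 kcal/mol.

Does the barrier go along with the C1-C8 distance at the transition state in this pair? In this pair the lower barrier in electronic energy above the separated molecules at ωB97M-V/def2-TZVP//B3LYP-D3(BJ)/def2-SVP in the gas phase goes with the longer C1-C8 distance at the transition state.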